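Bonds to track in `[BH3-:1][NH3+:7].C1CC([N:8]=[CH2:2])C1>>[BH2:1][NH2:7].C1CC([NH:8][CH3:2])C1`: H7-N8 and H1-C2 form, H7-N7 and B1-H1 break. As drawn, from left to right, this step is a transfer of two hydrogens from an amine borane to an imine.

Left side: `[BH3-:1][NH3+:7]` has B1 bonded to N7, with a formal minus charge on B1 and a formal plus charge on N7. Boron carries three hydrogens, H1 among them, and nitrogen carries three, H7 among them. The partner, `[CH2:2]=[N:8]C1CCC1`, is the imine: C2 is a methylene end, double-bonded to N8, and N8 bears a cyclobutyl ring of four carbons. Right side: `[BH2:1][NH2:7]` is neutral as drawn, with two hydrogens on B1, two on N7, and the formal charges gone. The other product, `[CH3:2][NH:8]C1CCC1`, is a secondary amine. In it, C2-N8 drops to a single bond, and C2 is now a methyl carbon. Both transferred hydrogens start on adjacent atoms, B1 and N7, and finish on adjacent atoms, C2 and N8.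

The geometries, the harmonic frequencies and the energies all come from one level, B3LYP-D3(BJ)/def2-SVP in the gas phase; throughout this class two molecules become two others; both reaction energies are taken between the separate, relaxed molecules of the two sides, the reactant side's energy being taken off the product side's; 298.15 K, every species an ideal gas at 1 atm. The electronic reaction energy of this step, -31.2 kcal/mol, becomes -29.6 kcal/mol in free energy: the correction amounts to +1.6 kcal/mol. By itself the entropy term is +0.1 kcal/mol: no molecule is gained or lost, so little free motion is traded for vibration or back; beside the entropy term stands +1.5 kcal/mol of zero-point energy and thermal enthalpy. Over 2,071 computed steps of every class in which two molecules become two others (up to 23 non-hydrogen atoms), the median of the corrections is +1.9 kcal/mol and four in five fall between +0.1 kcal/mol and +3.7 kcal/mol; where no class is known, add 1.9 kcal/mol to the electronic reaction energy and keep a margin of 1.8 kcal/mol. A step run backwards has the opposite correction, though, so that estimate holds only for steps like those counted. For the 127 steps counted in this class alone the correction has a median of +1.8 kcal/mol and spans +1.1 kcal/mol to +2.8 kcal/mol in four cases of five; this step lies inside that range. For a further step of the class: add 1.8 kcal/mol to its electronic reaction energy to obtain the one in free energy; margin 1.0 kcal/mol, as far as that range reaches from the median; a margin here is on the correction alone, not on the reaction energy's own accuracy. For this step the count of molecules alone leads to -29.3 kcal/mol, the calculation to -29.6 kcal/mol: a gap of 0.3 kcal/mol, inside the count's margin of 1.8 kcal/mol. By the class's median, -31.2 kcal/mol plus 1.8 kcal/mol, the estimate for this step is -29.4 kcal/mol: a gap of 0.2 kcal/mol to the computed -29.6 kcal/mol, inside the class's margin of 1.0 kcal/mol; of the two the class's rule lands nearer.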